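Look with me at what the forecaster saw: `C1(C[N:8](CCC[CH2:2][Br:1])C2CCN(CC2)Cc2ccc(Cl)cc2F)=CC[C@H]2C(C)(C)[C@@H]1C2>>C1C[N+:8](C2CCN(CC2)Cc2ccc(cc2F)Cl)(CC2=CC[C@H]3C([C@@H]2C3)(C)C)[CH2:2]C1.[Br-:1]`. In kind, the step is a ring closure in which an amine drives out bromide from its own chain. The forecaster's first thought was that N8 would attack C2 from the back side and expel bromide to close a five-membered ring.

Read the drawing yourself for a moment. N8 carries the four-carbon chain that ends in C2 and bromine, a six-membered ring and a methylene group on the bicyclic unit. In the product N8 bears a formal positive charge and bromide is a separate anion.

What would you weigh next, class? The forecaster reasoned that charge would separate in the gas phase with only the mutual attraction of the charges and the polarizability of the large molecule to help. Bromide should be a good leaving group. C2 should be easy to reach as an open methylene. The forecaster assumed that the alkyl groups on the amine would support positive charge well. Against this, the groups on the nitrogen were expected to get in the way. The tether would have to fold, and the ring closure should bend the approach away from a straight line. The forecaster judged the barrier from this balance of pulls and gave a single figure.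

And the geometry? The forecaster pictured a late transition state in the gas phase because the products would be a high-energy contact ion pair. It expected the carbon-bromine bond to be strongly stretched. The forecaster also expected the forming bond to N8 to be fairly short because the ring should favour a compact arrangement.

Now you turn to the calculation. The source of both geometries and energies is OrbMol v2, a neural network potential. The zero is the starting minimum, with gas-phase electronic energy.

How high is the climb? You get a 23.8 kcal/mol barrier. The blind guess of 24.0 kcal/mol for the barrier turned out 0.2 kcal/mol too high. Next comes a reaction energy of 6.5 kcal/mol, from start to end of the path, where the products stay together as an ion pair. The barrier is that of one starting conformer.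

What about the new bond? The product has N8-C2 measuring 1.53 Å at the product end, and the saddle point has an N8-C2 length of 2.05 Å at the transition state. The guess of 2.05 Å for N8-C2 was right to the printed digit.

Let us see how far both bonds have changed. The bond orders are of Wiberg's kind, from GFN2-xTB. The saddle point carries a bond order of 0.33 for N8-C2 in the transition state and a bond order of 0.54 for C2-Br1.

And the bond to bromine? The reactant has C2-Br1 of length 1.95 Å at the reactant end, and the optimised saddle point shows C2-Br1 of length 2.51 Å in the transition state. The guess of 2.55 Å for C2-Br1 turned out 0.04 Å too long. The potential mimics ωB97M-V/def2-TZVPD. The reaction energy is uphill only because nothing solvates the ions in the gas phase: in a polar solvent such a ring closure runs downhill, to the ammonium salt.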